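What does the step between this nitrile imine and this aldehyde make and unmake, atom by atom? In `[CH:9]#[N+:1][NH-:6].Fc1ccc([CH:8]=[O:5])cc1>>Fc1ccc([C@@H:8]2[NH:6][N:1]=[CH:9][O:5]2)cc1`, the carbonyl carbon C8 carries a hydrogen and a para-fluorophenyl ring; on the other molecule, the terminal carbon C9 carries a hydrogen, the central nitrogen N1 carries a formal positive charge, and the terminal nitrogen N6 carries a hydrogen and a formal negative charge. As drawn, from left to right, this step is a 1,3-dipolar cycloaddition of a nitrile imine to a carbonyl group. On the left stand two separate molecules: the nitrile imine, with C9 triply bonded to N1, and para-fluorobenzaldehyde, with C8 doubly bonded to O5. On the right stands one molecule, a five-membered ring with its atoms in the sequence C8, N6, N1, C9, O5. Two bonds are new: C9-O5 joins the carbon end of the chain to the carbonyl oxygen, and N6-C8 joins the nitrogen end to the carbonyl carbon. No link between two atoms is gone outright. O5-C8 drops to a single bond, and C9-N1 is a double bond on the right. N1 and N6 carry no formal charge in the product. C8, bonded to hydrogen, the aryl ring, N6 and O5, is a stereocentre, drawn with one configuration. Electronic energies in the gas phase are used throughout; each reaction energy is taken between the separate, relaxed molecules of the two sides; the geometries come from B3LYP-D3(BJ)/def2-SVP and stay the same at both levels. This step's reaction energy is -45.5 kcal/mol at B3LYP-D3(BJ)/def2-SVP and -41.1 kcal/mol at B3LYP-D3(BJ)/def2-TZVP, a shift of +4.4 kcal/mol. Within the class, over 67 counted steps, the median shift is +6.4 kcal/mol, with eight of ten between +5.2 kcal/mol and +7.9 kcal/mol; this step, one of those counted, lies under that span. For a further step in this class, add 6.4 kcal/mol to the value at B3LYP-D3(BJ)/def2-SVP, and the result estimates that step's reaction energy at B3LYP-D3(BJ)/def2-TZVP, usually to within 1.5 kcal/mol, that span's farthest reach from its median; it is the shift's spread that the margin measures: how near either level comes to the true value is another matter. Applied to this step, the rule turns -45.5 kcal/mol into -39.1 kcal/mol (plus 6.4 kcal/mol); the calculation at B3LYP-D3(BJ)/def2-TZVP has -41.1 kcal/mol; the difference, 2.0 kcal/mol, is outside the margin.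

How often such an estimate holds was counted on some computed cases of the class; for further cases it may hold less often.

With the geometries unchanged, a better level, ωB97M-V/def2-TZVP, gives this step a reaction energy of -53.0 kcal/mol.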